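Which bonds have to be made and broken in `OC/[CH:2]=[CH:1]/[CH2:5][O:9][CH:7]=[CH2:3]>>OC[C@@H:2]([CH2:3][CH:7]=[O:9])[CH:1]=[CH2:5]`? C3-C2 forms and O9-C5 breaks, so one carbon-carbon bond is gained and one carbon-oxygen bond is lost.

What happens to the bonds between them? C7-O9 rises to a double bond and C5-C1 rises to a double bond. C3-C7 drops to a single bond and C1-C2 drops to a single bond. No hydrogen moves and nothing leaves, so reactant and product are isomers, and both are open chains as drawn.

How are these atoms linked in the reactant? A chain of six atoms runs C3, C7, O9, C5, C1, C2. C3 is the methylene end of the vinyl group on O9. C5 is the methylene group that joins O9 to the alkene carbons C1 and C2, and C2 carries the hydroxymethyl group. The bond that breaks lies in the middle of this chain, and the bond that forms joins its two ends.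

What does each part of the chain become? The part C3, C7, O9 becomes an aldehyde: O9 is the carbonyl oxygen on C7, and C3 is the methylene group next to it. The part C5, C1, C2 becomes a terminal alkene with C5 as its methylene end. C2 now bears a hydrogen, the hydroxymethyl group, C1 and C3, four different groups, and the product is drawn with this stereocentre defined. The hydroxymethyl group stands outside the chain of six, and its own bonds stay as they are.

What shape do the reacting atoms take on the way? At the saddle point C3, C7, O9, C5, C1 and C2 form a ring of six atoms, a chair.

How high is the climb to this chair? No structure was relaxed in a solvent: each number there rests on single points at the gas-phase geometries and is set against the gas phase; energies are electronic, at B3LYP-D3(BJ)/def2-SVP, the barrier counted from the minimum at the reactant end of the path; 0.5 kcal/mol or less counts as about the same. For the chair transition state the calculation finds a barrier of 25.9 kcal/mol in the gas phase. For acetonitrile, the conductor-like model lowers the barrier by 0.8 kcal/mol; SMD lowers it by 0.8 kcal/mol. For toluene, the conductor-like model lowers the barrier by 0.4 kcal/mol; SMD lowers it by 0.4 kcal/mol: both count as about the same as in the gas phase. Acetonitrile and toluene leave the barrier about where the other does, 0.4 kcal/mol apart, both in the conductor-like model.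

One more question concerns the six atoms of the chair. By charge is meant the IAO charge. The labelled atoms are C3, C7, O9, C5, C1 and C2 as drawn, and the bonds that change at them are C3-C2, O9-C5, C7-O9, C5-C1, C3-C7 and C1-C2. At the transition state the labelled atoms bear 0.19 e more charge, signs aside, than at the reactant end of the path. Take 100 steps computed alike whose labelled atoms bear over 0.10 e more charge, signs aside, at the transition state: acetonitrile in the conductor-like model lowers the barrier in 64 of them, leaves it about the same in 20 and raises it in 16; this step is among the 64 with the lower barrier; in SMD acetonitrile lowers this step's barrier.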